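How high is the barrier of this step, and which number should I quote for it?

Let us read the step before anything else: `O=C([O-])CC[S@+:2](c1nc2cc(Cl)c(Cl)cc2[nH]1)[O-:9].[CH3:1][Cl:5]>>O=C([O-])CC[S@+:2](c1nc2cc(Cl)c(Cl)cc2[nH]1)[O:9][CH3:1].[Cl-:5]`. On the left, O9 carries a formal negative charge and sits on S2, a sulfur with a formal positive charge. S2 also bears a chain of two methylene groups ending in a carboxylate, and a benzimidazole ring with two chlorines on it. The other partner is the chloromethane, whose carbon C1 bears three hydrogens and Cl5. On the right, O9 is bonded to C1, and the chlorine stands alone as a chloride anion. As drawn, O9-C1 forms and C1-Cl5 breaks. The step is a substitution of halide by an anion.

Three questions are open. How high is the saddle point between these two sides? Does that height change with the kind of energy? And does it change with the place we count from?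

One thing comes first: counting starts at the separate molecules, in gas-phase electronic energy, unless said otherwise. Both energies and geometries stem from OrbMol v2, which is a neural network potential. The calculation gives the step a barrier that comes to 24.2 kcal/mol above the separated molecules, in electronic energy. A single initial conformer underlies the barrier.

Now to the kind of energy, where one term needs a word of explanation. The treatment of low modes after Grimme gives each vibration an entropy between that of a harmonic oscillator and that of a free rotor, closer to the rotor the softer the vibration, while zero-point energy and enthalpy stay harmonic. With that treatment in place, the barrier from the separated molecules rises by 12.3 kcal/mol once free energy (low modes treated after Grimme, 1 atm and 298 K) replaces electronic energy. The step then shows a barrier that comes to 36.5 kcal/mol above the isolated molecules, in free energy.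

Last comes the count itself, since two partners offer two zeros. The second zero gives the step a barrier that comes to 34.7 kcal/mol above the partners' complex, in electronic energy. Counting from the partners' complex instead of the separated molecules adds 10.5 kcal/mol to the electronic barrier. In free energy, the same saddle point shows a barrier that comes to 35.9 kcal/mol above the two partners' complex, in free energy. The potential approximates ωB97M-V with def2-TZVPD.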